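Which groups sit on or next to the reacting atoms? The step is drawn as `CO[B:6](OC)[CH2:4]/[CH:7]=[CH:9]/C.FC(F)[CH:8]=[O:1]>>CO[B:6](OC)[O:1][C@@H:8](C(F)F)[C@H:9](C)[CH:7]=[CH2:4]`.

The step drawn here, read from left to right, is an allylboration of an aldehyde.

In the boronic ester, B6 carries two methoxy groups and the methylene carbon C4. C4 is joined to C7, and C7 is double-bonded to C9, which bears a methyl group and one hydrogen. This double bond is drawn trans. In the aldehyde, C8 is double-bonded to O1 and bears one hydrogen and a difluoromethyl group.

Which bonds change? C9-C8 forms, and B6-O1 forms. C4-B6 breaks. C7-C4 rises to a double bond, C9-C7 drops to a single bond, and O1-C8 drops to a single bond.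

What does the product carry? B6 bears three oxygens: those of the two methoxy groups and O1. C8 bears O1, one hydrogen, the difluoromethyl group and C9. C9 bears the methyl group and a terminal alkene, C7 and C4. C8 and C9 are both drawn as stereocentres.

What shape do the reacting atoms take at the saddle point? They form a ring of six atoms, in a boat.

The zero of every barrier is the separated molecules; every barrier here is an electronic energy at B3LYP-D3(BJ)/def2-SVP; every structure stays as optimised in the gas phase; a solvent model changes the energy alone. In the gas phase this step's barrier is 2.5 kcal/mol; in a conductor-like polarizable continuum model of toluene it is 2.9 kcal/mol; the shift with the change of medium is +0.4 kcal/mol. Looking at all 56 counted steps of this class, the shift of the barrier has +0.7 kcal/mol as its median and +0.4 kcal/mol to +1.3 kcal/mol as the span of eight in ten; this step is one of the counted; it lies at the lower edge of that span. As for a further step of this class, to get the barrier in the conductor-like model of toluene, add 0.7 kcal/mol to the one in the gas phase, plus or minus 0.6 kcal/mol, the farthest that the span runs from its median; the margin speaks of the shift alone and leaves open whether the continuum model is right; with 0.6 kcal/mol of margin on 0.7 kcal/mol, eight cases of ten share the sign of the shift, while its size runs from +0.4 kcal/mol to +1.3 kcal/mol. Worked through for this step, 2.5 kcal/mol plus 0.7 kcal/mol equals 3.2 kcal/mol; the barrier computed in the conductor-like model of toluene is 2.9 kcal/mol; the gap, 0.3 kcal/mol, lies inside the margin; without the 0.7 kcal/mol of the rule the gap is 0.4 kcal/mol. This step's gas-phase barrier is better taken from ωB97M-V/def2-TZVP, which on the same geometries gives 10.5 kcal/mol.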